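The question is which bonds change in `CCO[C@H:4]1[C:5](=O)[CH:2]=[C:7]1Cl>>CCO/[CH:4]=[C:7](\Cl)[CH:2]=[C:5]=O`, and how high the barrier of this step is. C4 carries an ethoxy group and a hydrogen, and its ring neighbour C7 carries a chlorine. C5, the other neighbour of C4, is a ketone carbon, and C2 bears a hydrogen between C5 and C7. The step drawn here, read from left to right, is an electrocyclic ring opening of a cyclobutenone to a vinylketene. The reactant is a four-membered ring of C4, C5, C2 and C7, with C2-C7 as its double bond and C4 as its one stereocentre. C5-C4 breaks, and the ring opens. C2-C7 drops to a single bond. C7-C4 rises to a double bond, and C5-C2 rises to a double bond. The product is an open chain: C5 is now the ketene carbon, double-bonded to C2 and its oxygen, and C4 is an alkene carbon with no stereocentre. Measured from the reactant at its lowest located minimum, the two barriers share one level, B3LYP-D3(BJ)/def2-SVP in the gas phase, which also gave geometries and harmonic frequencies; in this class one molecule passes through the saddle point. At absolute zero the vibrations still hold energy, the zero-point energy; its change up to the saddle point corrects the electronic barrier. With zero-point energy the barrier of this step reads 17.9 kcal/mol, in electronic energy 19.6 kcal/mol: they differ by the correction, -1.7 kcal/mol. 649 steps counted for the class: a median correction of -1.7 kcal/mol, four in five between -1.9 kcal/mol and -1.5 kcal/mol; this step's correction lies inside that range. Taking 1.7 kcal/mol off the electronic barrier of each of these steps gave the one with zero-point energy to within 0.2 kcal/mol in at least four cases in five: the margin to keep. On this step the rule predicts 17.9 kcal/mol, the calculation finds 17.9 kcal/mol, 0.0 kcal/mol away, inside the margin.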